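`[H]/[N:2]=[C:4](\C)NC(C)(C)[C:6](=O)[CH3:7]>>CC1(C)N[C:4](C)([CH3:7])[NH:2][C:6]1=O`

As drawn, the reactant is an open chain: an amidine whose amino nitrogen bears a quaternary carbon with two methyl groups, and that carbon bears an acetyl group. The product is a five-membered ring holding an amide and a carbon with two methyl groups between two nitrogens. C4-C7 forms, N2-C6 forms and C7-C6 breaks.

The Wiberg bond orders (IAO basis, at B3LYP-D3(BJ)/def2-SVP) of the bonds that change, each at the reactant end of the path, at the transition state and at the product end: C4-C7 0.00, 0.22, 0.99; N2-C6 0.02, 0.82, 1.22; C7-C6 1.00, 0.34, 0.01; C4-N2 1.76, 1.18, 0.97.

A synchronicity of 1 would mean that the bonds that form or break (C4-C7, N2-C6 and C7-C6) have all gone through the same share of their change in bond order at the transition state; it is 0.71, and the bonds that only change their order are not counted in it.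

Atom by atom, the IAO charge, at B3LYP-D3(BJ)/def2-SVP, in e at the reactant end of the path, the transition state, the product end: C7 -0.44, -0.69, -0.40; C6 0.39, 0.41, 0.42; N2 -0.53, -0.39, -0.34; C4 0.26, 0.34, 0.25.

C7 is the methyl carbon of the acetyl group, bonded to the carbonyl carbon in the reactant and to the ring carbon between the two nitrogens in the product. In the calculation, C7 is more negative at the transition state than at either end of the path: by 0.25 e than at the reactant end, by 0.29 e than at the product end.

N2 is the imine nitrogen of the amidine; it carries one hydrogen on both sides of the drawing and becomes the amide nitrogen of the ring. Among the computed charges, the largest shift toward positive charge among the labelled atoms on the way to the transition state is N2's: 0.14 e.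

Taken together, the labelled atoms bear more charge, whatever its sign, at the transition state than at either end of the path.

Reactant end of the path, transition state, product end: in that order, the sum of the Wiberg orders of the changing bonds that end at one atom: C7 (C4-C7 and C7-C6): 1.00, 0.56, 1.00, the transition state's the lowest of the three; N2 (N2-C6 and C4-N2): 1.78, 2.00, 2.19, the transition state's neither the lowest nor the highest of the three by as much as 0.10.

Of every 100 labelled atoms, in the steps computed for this set as this one was, that have two or more changing bonds and are more negative at the transition state than at either end of the path, the sum of these bonds' orders is lowest at the transition state, by 0.10 or more against both ends, in 95, neither lowest nor highest by that much in 5, and highest in 0; C7 is one of the 95 with the lowest sum at the transition state.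

The methyl group passes from the carbonyl carbon to the amidine carbon through a ring of four reacting atoms, and for this passage the calculation gives a barrier in electronic energy above the minimum at the reactant end of the path at ωB97M-V/def2-TZVP//B3LYP-D3(BJ)/def2-SVP in the gas phase that comes to 67.2 kcal/mol.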